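`C/[CH:2]=[CH:6]/[CH:3]=[CH2:7].N#CCOC(=O)[CH:9]=[CH2:1]>>C[C@H:2]1[CH:6]=[CH:3][CH2:7][CH2:1][C@@H:9]1C(=O)OCC#N`

`O=[N+]([O-])/[CH:2]=[CH:6]/[CH:3]=[CH2:7].N#CCOC(=O)[CH:9]=[CH2:1]>>N#CCOC(=O)[C@H:9]1[C@H:2]([N+](=O)[O-])[CH:6]=[CH:3][CH2:7][CH2:1]1`

As drawn, from left to right, either reaction is a Diels-Alder reaction.

Both reactions share one partner, the cyanomethyl ester of acrylic acid. Its double bond joins C9 and C1: C1 is a bare methylene end, and C9 carries the ester group, whose alcohol part ends in a cyano group. Both also share a four-carbon diene chain, running C2, C6, C3, C7, with one double bond between C2 and C6 and another between C3 and C7. C7 is a methylene end.

In the methyl member the chain is a butadiene with a methyl group on C2. In the nitro member the same carbon carries a nitro group instead, drawn with a positive nitrogen and a negative oxygen. That is the one group changed, and it sits directly on a reacting atom, one that gains a bond.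

In both reactions two bonds form: C7-C1 joins the two methylene ends, and C2-C9 joins the two substituted carbons. No bond breaks, and the drawing loses no atom. C1-C9 drops to a single bond. C6-C2 drops to a single bond. C7-C3 drops to a single bond. C3-C6 rises to a double bond.

Each product is a cyclohexene, a six-membered ring of C2, C6, C3, C7, C1 and C9 with its double bond between C3 and C6. The ester group stays on C9, and the neighbouring ring carbon C2 holds the methyl or the nitro group.

Gaps of 1.0 kcal/mol or less are left uncalled; electronic energy and the level B3LYP-D3(BJ)/def2-SVP apply to every barrier here; the two barriers have the same kind of zero: the separated molecules; one set of geometries, from the gas phase, serves both media.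

The methyl member's barrier stands at 6.1 kcal/mol and the nitro member's at 7.1 kcal/mol in the gas phase; at 1.0 kcal/mol apart the two are too close to call.

In a conductor-like polarizable continuum model of acetonitrile one finds a barrier of 7.6 kcal/mol for the methyl member and of 9.0 kcal/mol for the nitro member; the gap is 1.4 kcal/mol, and the lower barrier is the methyl member's.

The methyl member's barrier moves by +1.5 kcal/mol from the gas phase to the conductor-like model of acetonitrile, the nitro member's by +1.9 kcal/mol; taken as the nitro member's barrier less the methyl member's, the gap is +1.0 kcal/mol in the gas phase and +1.4 kcal/mol in the conductor-like model of acetonitrile, a move of 0.4 kcal/mol.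

Taking the counted pairs of the class together, 3,459 pairs of 3,704 reactions, a single barrier moves by a median of 0.8 kcal/mol, the gap of a pair by a median of 0.4 kcal/mol, signs left aside; eight of ten gaps stay within 1.0 kcal/mol; where the gap is called in the gas phase, in 2,014 pairs, the order holds in the conductor-like model of acetonitrile in 1,714, turns in 3 and is too close to call in 297; this pair is one of those counted.

Where a further pair of the class comes in, the gap in the gas phase carries over to the conductor-like model of acetonitrile as it is, within 1.0 kcal/mol in eight cases of ten; a barrier by itself moves by 0.8 kcal/mol in the median, at least twice as far as a gap (0.4 kcal/mol); these numbers are on the change of medium alone, not on how true the continuum model is.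

This pair's own move of the gap, 0.4 kcal/mol, lies within the 1.0 kcal/mol that covers eight cases of ten; in the gas phase the two are too close to call; in the conductor-like model of acetonitrile the methyl member has the lower barrier.

How often such an estimate holds was counted on some computed cases of the class; for further cases it may hold less often.

The members are compared by their exo transition states, and the endo ones are left out. With the geometries unchanged, a better level, ωB97M-V/def2-TZVP, gives gas-phase barriers of 14.1 kcal/mol for the methyl member and 14.9 kcal/mol for the nitro member.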